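Each reacting carbon of the alkyne in `C[C:1]#[C:6]C.Brc1ccc([S:3][OH:7])cc1>>C/[CH:1]=[C:6](\C)[S@:3](c1ccc(Br)cc1)=[O:7]` carries one methyl group, and the sulfur of its partner carries a para-bromophenyl ring and a hydroxyl group.

The step drawn here, read from left to right, is a syn addition of a sulfenic acid to an alkyne over five centres, giving the vinyl sulfoxide.

The left side holds two molecules. One is a four-carbon alkyne, symmetric as drawn, with C1 and C6 joined by a triple bond. The other is a para-bromobenzenesulfenic acid, in which S3 is singly bonded to the benzene ring and to O7, and O7 holds H7. The right side holds one molecule, an alkene with the sulfoxide sulfur on one of its carbons. Two bonds are new, C1-H7 and C6-S3, and one is gone, O7-H7: H7 passes from O7 to C1, and S3 attaches to C6. C1-C6, triple on the left, is drawn as a double bond on the right. The sulfur-oxygen link, single in the acid, is drawn double in the sulfoxide. The product's sulfur holds the ring, the oxygen and the alkene carbon, and it is drawn as a stereocentre with one configuration. Across the drawn alkene, the two methyl groups are cis to each other, and H7 is cis to S3.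

All energies are electronic energies in the gas phase; one set of geometries, optimised at B3LYP-D3(BJ)/def2-SVP, serves both levels; reaction energies are differences between the separate, relaxed molecules of the two sides. At B3LYP-D3(BJ)/def2-SVP this step's reaction energy is -21.9 kcal/mol; at B3LYP-D3(BJ)/def2-TZVP it is -28.3 kcal/mol; the shift is -6.4 kcal/mol. In this class, with 289 steps counted, the shift has a median of -5.9 kcal/mol, eight of ten from -6.6 kcal/mol to -4.5 kcal/mol; among those counted, this step lies inside that span. On a further step of the class, its reaction energy at B3LYP-D3(BJ)/def2-SVP less 5.9 kcal/mol stands for the one at B3LYP-D3(BJ)/def2-TZVP, with a margin of 1.4 kcal/mol (how far that span reaches from its median); the margin tells how well the one level can stand in for the other in this class, not how accurate either is. This step by the rule: -21.9 kcal/mol less 5.9 kcal/mol comes to -27.8 kcal/mol, against -28.3 kcal/mol at B3LYP-D3(BJ)/def2-TZVP; the difference, 0.5 kcal/mol, is inside the margin.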